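`CC[c:7]1o[cH:1][cH:4][cH:6]1.CC(=O)OC[CH:2]=[O:5]`

What does it do to the addition of an aldehyde across this five-membered ring when the group on C7 is acetamido in place of ethyl?

The ethyl member runs as `CC[c:7]1o[cH:1][cH:4][cH:6]1.CC(=O)OC[CH:2]=[O:5]>>CC[C@:7]12O[C@H:1]([CH:4]=[CH:6]1)[C@H:2](COC(C)=O)[O:5]2`. The acetamido member starts from `CC(=O)N[c:7]1o[cH:1][cH:4][cH:6]1` and takes the same partner, `CC(=O)OC[CH:2]=[O:5]`. Two bonds form, C1-C2 and C7-O5, and in both members the reacting atoms form a ring of six atoms in an endo transition state. In the product C2-O5 drops to a single bond and C4-C6 rises to a double bond.

The group stands on C7, an atom that gains a bond. C1, the ring carbon of the other new bond, is joined to C7 through the ring oxygen. The group is the one difference between the two members.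

How high is the barrier for each? Here the level is ωB97M-V/def2-TZVP//B3LYP-D3(BJ)/def2-SVP in the gas phase, energies are told in electronic energy and a barrier is measured from the separated molecules, save where something else is named. In the calculation, going from the ethyl member to the acetamido member lowers the barrier in electronic energy above the separated molecules at ωB97M-V/def2-TZVP//B3LYP-D3(BJ)/def2-SVP in the gas phase by 3.7 kcal/mol, from 19.0 kcal/mol to 15.3 kcal/mol. The same two members also have a second pair of barriers: the barrier in electronic energy above the separated molecules at B3LYP-D3(BJ)/def2-SVP in the gas phase for the ethyl member, 16.7 kcal/mol, is higher than that for the acetamido member, 13.1 kcal/mol.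

Each transition state can now be opened up, bond by bond. For what comes here, the bond orders are of Wiberg's kind, in the IAO basis and the charges are IAO charges, at B3LYP-D3(BJ)/def2-SVP. The bond at the changed atom is C7-O5, so the question is how far it has come beside C1-C2. At the transition state of the ethyl member, C1-C2 is further along than C7-O5, and at the transition state of the acetamido member, C7-O5 is less advanced than C1-C2.

How evenly do the two new bonds grow? The synchronicity at the transition state of the acetamido member, 0.61, is smaller than that at the transition state of the ethyl member, 0.72. Other measures at that point stand side by side: the two members are about the same in the mean share of their change in bond order that the two forming bonds have made, the charge on C1 and the charge on C2, all at the transition state. As for the place of each saddle point on the path, the transition state is central in both members.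

Where does the step end? From the calculation, the reaction energy in electronic energy between the separate, relaxed molecules of the two sides at ωB97M-V/def2-TZVP//B3LYP-D3(BJ)/def2-SVP in the gas phase for the ethyl member, -3.2 kcal/mol, and that for the acetamido member, -3.9 kcal/mol, are about the same.

What charge does the atom bearing the group carry on the way? The charge on C7 at the transition state of the acetamido member, 0.40 e, is more positive than that at the transition state of the ethyl member, 0.33 e. And the atom that is bonding to it, O5? The charge on O5 at the transition state of the ethyl member, -0.52 e, is more positive than that at the transition state of the acetamido member, -0.56 e.

Does the charge on O5 go along with the barrier here?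

In this pair the lower barrier in electronic energy above the separated molecules at ωB97M-V/def2-TZVP//B3LYP-D3(BJ)/def2-SVP in the gas phase goes with the more negative charge on O5 at the transition state.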